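The structures as drawn, `C/[CH:8]=[CH:4]/[CH:7]=[CH:5]/Cl.Fc1cccc([CH:2]=[O:1])c1>>C[C@@H:8]1[CH:4]=[CH:7][C@H:5](Cl)[C@@H:2](c2cccc(F)c2)[O:1]1`, place a methyl group on C8 and a chlorine atom on C5, the two ends of a chain of four carbons. In that chain C4-C8 and C5-C7 are drawn as double bonds, and C7-C4 is drawn as a single bond between them. The partner is an aldehyde: C2 is double-bonded to O1 and carries a benzene ring with a fluorine atom meta to the aldehyde group. The reacting ends of the chain therefore stand one bond away from a methyl carbon and a chlorine atom, and C2 stands one bond away from the ring.

The step drawn here, read from left to right, is a hetero-Diels-Alder reaction of a diene with a heterodienophile.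

Two bonds form, C5-C2 and C8-O1. C4-C8 and C5-C7 each drop to a single bond, C2-O1 drops to a single bond, and C7-C4 rises to a double bond. The product is a six-membered ring of O1, C2, C5, C7, C4 and C8, with its one carbon-carbon double bond between C4 and C7. The saddle point of this step, with its reacting atoms in a ring of six atoms and an exo shape, was optimised at B3LYP-D3(BJ)/def2-SVP, as were the minima on both sides. Each further level named below is a single point on those geometries. How high is the barrier at each level? What reaction energy belongs to each? How large is the gap between each single point and the geometry's own level?

Unless something else is named, an energy here is an electronic energy at B3LYP-D3(BJ)/def2-SVP in the gas phase and a barrier is counted from the separated molecules. The optimised saddle point carries a barrier that comes to 18.1 kcal/mol above the separated molecules, in electronic energy at B3LYP-D3(BJ)/def2-SVP in the gas phase. A single point then gives a barrier that comes to 29.2 kcal/mol above the separated molecules, in electronic energy at B3LYP/6-31G(d)//B3LYP-D3(BJ)/def2-SVP in the gas phase. The next calculation yields a barrier that comes to 16.5 kcal/mol above the separated molecules, in electronic energy at PBE0-D3(BJ)/def2-SVP//B3LYP-D3(BJ)/def2-SVP in the gas phase. With the basis set changed comes a barrier that comes to 19.9 kcal/mol above the separated molecules, in electronic energy at PBE0-D3(BJ)/def2-TZVP//B3LYP-D3(BJ)/def2-SVP in the gas phase. Another functional supplies a barrier that comes to 23.8 kcal/mol above the separated molecules, in electronic energy at M06-2X/def2-TZVP//B3LYP-D3(BJ)/def2-SVP in the gas phase. The last single point gives a barrier that comes to 23.7 kcal/mol above the separated molecules, in electronic energy at ωB97M-V/def2-TZVP//B3LYP-D3(BJ)/def2-SVP in the gas phase.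

Now the reaction energies, in the same sequence of levels. The optimised minima give a reaction energy that comes to -22.4 kcal/mol between the separate, relaxed molecules of the two sides, in electronic energy at B3LYP-D3(BJ)/def2-SVP in the gas phase. The next entry is a reaction energy that comes to -12.7 kcal/mol between the separate, relaxed molecules of the two sides, in electronic energy at B3LYP/6-31G(d)//B3LYP-D3(BJ)/def2-SVP in the gas phase. Then comes a reaction energy that comes to -30.1 kcal/mol between the separate, relaxed molecules of the two sides, in electronic energy at PBE0-D3(BJ)/def2-SVP//B3LYP-D3(BJ)/def2-SVP in the gas phase. The calculation continues with a reaction energy that comes to -24.8 kcal/mol between the separate, relaxed molecules of the two sides, in electronic energy at PBE0-D3(BJ)/def2-TZVP//B3LYP-D3(BJ)/def2-SVP in the gas phase. Two entries remain, starting with a reaction energy that comes to -24.1 kcal/mol between the separate, relaxed molecules of the two sides, in electronic energy at M06-2X/def2-TZVP//B3LYP-D3(BJ)/def2-SVP in the gas phase. The final one is a reaction energy that comes to -25.0 kcal/mol between the separate, relaxed molecules of the two sides, in electronic energy at ωB97M-V/def2-TZVP//B3LYP-D3(BJ)/def2-SVP in the gas phase.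

The gaps in the barrier remain, each taken against the level of the geometry. For the opening single point, from B3LYP-D3(BJ)/def2-SVP to B3LYP/6-31G(d)//B3LYP-D3(BJ)/def2-SVP the barrier, counted from the separated molecules, rises by 11.1 kcal/mol; both barriers are in electronic energy in the gas phase. In the next case, from B3LYP-D3(BJ)/def2-SVP to PBE0-D3(BJ)/def2-SVP//B3LYP-D3(BJ)/def2-SVP the barrier, counted from the separated molecules, falls by 1.6 kcal/mol; both barriers are in electronic energy in the gas phase. With the basis set changed, from B3LYP-D3(BJ)/def2-SVP to PBE0-D3(BJ)/def2-TZVP//B3LYP-D3(BJ)/def2-SVP the barrier, counted from the separated molecules, rises by 1.8 kcal/mol; both barriers are in electronic energy in the gas phase. For the next functional, from B3LYP-D3(BJ)/def2-SVP to M06-2X/def2-TZVP//B3LYP-D3(BJ)/def2-SVP the barrier, counted from the separated molecules, rises by 5.7 kcal/mol; both barriers are in electronic energy in the gas phase. For the final single point, from B3LYP-D3(BJ)/def2-SVP to ωB97M-V/def2-TZVP//B3LYP-D3(BJ)/def2-SVP the barrier, counted from the separated molecules, rises by 5.6 kcal/mol; both barriers are in electronic energy in the gas phase.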